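What can be read off the structures as drawn begins with the labelled reaction `CC(=O)[N-:3]/[N+:7](C)=[N:9]/C(F)F.FC(F)[C:2]#[CH:4]>>CC(=O)[N:3]1[N:7](C)[N:9](C(F)F)[C:2](C(F)F)=[CH:4]1`. In the azimine `CC(=O)[N-:3]/[N+:7](C)=[N:9]/C(F)F` the three nitrogen atoms N3, N7 and N9 form an open chain, and each of them carries one group. N3 bears an acetyl group, so a carbonyl carbon stands directly next to this reacting atom, and N3 has the formal negative charge. N7, between N3 and N9, bears a methyl group and has the formal positive charge. N9 is joined to N7 by a double bond and bears a difluoromethyl group, a carbon with one hydrogen and two fluorine atoms. In the alkyne `[CH:4]#[C:2]C(F)F` the triple bond runs between C2 and C4. C2 bears a difluoromethyl group too, and C4 is the terminal carbon, with one hydrogen. As drawn, from left to right, this step is a 1,3-dipolar cycloaddition of an azimine to an alkyne.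

The two bonds that form are N9-C2 and N3-C4. The new bond N9-C2 joins the nitrogen with a difluoromethyl group to the alkyne carbon with the other difluoromethyl group. The new bond N3-C4 joins the nitrogen with the acetyl group to the carbon with the hydrogen. None of the bonds drawn in the reactants breaks. N9-N7 drops to a single bond, and C2-C4 drops from a triple to a double bond. N3-N7 is drawn as a single bond on both sides. The product `CC(=O)[N:3]1[CH:4]=[C:2](C(F)F)[N:9](C(F)F)[N:7]1C` is drawn with no formal charge on any atom. Its ring has five members, in the sequence N3, N7, N9, C2, C4, with C4 bonded back to N3. The acetyl group stays on N3, the methyl group on N7, the difluoromethyl groups on N9 and C2, and the hydrogen on C4.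

The structures at the two ends state connectivity and nothing more. What lies between them comes from the calculation, in which a path runs from the saddle point down to both ends. At the saddle point the reacting atoms N3, N7, N9, C2 and C4 form a ring of five atoms.

A bond's progress is the share made of its change in Wiberg bond order from end to end of the path; the energies, electronic, in the gas phase, at B3LYP-D3(BJ)/def2-SVP, count from the complex of the two partners. This step's barrier is 11.0 kcal/mol and its reaction energy -64.5 kcal/mol. At the saddle point N9-C2 measures 2.25 Å (bond order 0.27) and N3-C4 measures 2.09 Å (bond order 0.34). There the two forming bonds have come 28% of their way on the mean; in its class, 158 steps computed alike, the median is 30% and eight of ten lie between 28% and 32%: this step lies at the lower edge of that span, within a point of its end. Of these steps the half with a reaction energy of -51.5 kcal/mol or under has its saddle points at a median of 29%, the other half at 30%: within a point of each other: in this class the two halves do not part; this step is of the more downhill half. Over 87 classes computed alike the classes' saddle points lie at a median of 27% in the most downhill third of the classes, by their median reaction energies (-107.9 kcal/mol to -31.5 kcal/mol), of 39% in the middle third and of 51% in the third at the uphill end (-9.5 kcal/mol to +39.7 kcal/mol); this step's class, at -51.5 kcal/mol, stands in the first third; for related steps textbooks know this direction, the more downhill the earlier the saddle point, as the Hammond postulate. In this step's class the bonds have come within 2 points of the class's median in eight of ten or more of the steps: so much to allow for on a next step of the class.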